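Question: for the step `CC[C-:8]=[O+:1][CH:2]=O>>CC[C:8](=[O:1])[CH:2]=O`, which bonds change, what does the saddle point look like, and what are the energies?

Read the drawn structures. In the reactant `CC[C-:8]=[O+:1][CH:2]=O`, C8 bears an ethyl group and a formal negative charge, and it is drawn with a double bond to O1, which bears a formal positive charge. O1 is also bonded to C2, the carbon of a formyl group with one hydrogen and its own carbonyl oxygen. In the product `CC[C:8](=[O:1])[CH:2]=O`, the formyl carbon C2 is bonded to C8, and O1 is the oxygen of a ketone on C8, bonded to nothing else. So O1-C2 breaks and C8-C2 forms. C8, O1 and C2 are the reacting atoms, and at the transition state they form a ring of three atoms. How long are the two changing bonds there, how far has each come, and what does the formyl shift cost?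

The energies at B97-D3/def2-mSVP are electronic energies with zero-point energy in the gas phase, each side as the set optimised it: the energies and the saddle point come from the data set of Grambow, Pattanaik and Green, which checked that the motion of the imaginary mode fits the bonds that change and reports no path followed down from the saddle point. Ours, at B3LYP-D3(BJ)/def2-SVP on the set's geometries, are the bond orders (Wiberg, IAO basis), the IAO charges and any energy named at that level. The set lists the step the other way round, so the barrier at the set's level is counted from the set's energies of the saddle point and of the side told here as the reactant.

The breaking bond is the one to size up against its value in the minimum, where the optimised structure has O1-C2 at 1.41 Å in the reactant. The saddle point shows O1-C2 at 1.56 Å and C8-C2 at 1.93 Å at the transition state. For the new bond the reference is C8-C2 at 1.54 Å in the product. On how far each has come: O1-C2 has made 31% of its change in bond order at the transition state, and C8-C2 has made 38% of its change in bond order. The analysis of the saddle point has a bond order of 0.67 for O1-C2 and a bond order of 0.36 for C8-C2. On where the saddle point stands between the two sides: this is an early transition state.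

Does charge shift between C8 and C2? The calculation finds C8 with a charge of 0.00 e in the reactant and C8 with a charge of 0.08 e at the transition state. For the formyl carbon the values are C2 with a charge of 0.42 e in the reactant and C2 with a charge of 0.37 e at the transition state.

Now the energies. The climb comes out as a 0.9 kcal/mol barrier above the reactant. Comparing the two sides yields a reaction energy that comes to -55.6 kcal/mol. The way back faces a reverse barrier of 56.5 kcal/mol above the product.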